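Read the groups at the reacting atoms straight off this drawing: `F[C:8]1=[CH:11][CH2:12][CH2:3][CH:4]=[CH:1]1.N#C/[CH:7]=[CH:5]\C#N>>F[c:8]1[cH:11][cH:12][cH:3][cH:4][cH:1]1.N#C[CH2:7][CH2:5]C#N`.

As drawn, from left to right, this step is a transfer of two hydrogens from a dihydroarene to an alkene, drawn as one step.

Which groups do you find at the reacting atoms? The left-hand ring, `F[C:8]1=[CH:11][CH2:12][CH2:3][CH:4]=[CH:1]1`, has six carbons and two double bonds. In that ring, C12 and C3 are methylene carbons, and each carries a hydrogen that is transferred: H12 on C12, H3 on C3. The fluorine stands on C8, with C11 alone between it and C12. And the other reactant? It is the alkene `N#C/[CH:7]=[CH:5]\C#N`, in which C7 and C5 each carry a cyano group, and the two cyano groups are drawn cis across the C7-C5 double bond.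

What do you have on the right? The ring molecule has become fluorobenzene, `F[c:8]1[cH:11][cH:12][cH:3][cH:4][cH:1]1`, and the alkene has become succinonitrile, `N#C[CH2:7][CH2:5]C#N`. Which bonds are gone? C12-H12 and C3-H3 break. Which are new? H12-C7 and H3-C5 form, and C7-C5 drops to a single bond. What happens in the ring? C12-C3, C12-C11, C3-C4 and C1-C8, drawn single on the left, gain double-bond character. C8-C11 and C4-C1 are double bonds on the left and belong to the benzene ring on the right.

Everything here is at B3LYP-D3(BJ)/def2-SVP in the gas phase, the geometries and harmonic frequencies too; the class is one in which two molecules become two others; both reaction energies are differences between the separate, relaxed molecules of the two sides, product side less reactant side; 298.15 K, every species an ideal gas at 1 atm. For this step the calculation gives a reaction energy of -39.2 kcal/mol in electronic energy and of -37.5 kcal/mol in free energy: its correction is +1.7 kcal/mol. By itself the entropy term is +0.7 kcal/mol: no molecule is gained or lost, so little free motion is traded for vibration or back; the remaining +1.0 kcal/mol of the correction comes from zero-point energy and thermal enthalpy. Taking every class together, over 2,071 computed steps in which two molecules become two others, none larger than 23 non-hydrogen atoms, the correction has a median of +1.9 kcal/mol, and four in five lie between +0.1 kcal/mol and +3.7 kcal/mol; for a similar step of a class not counted here: add 1.9 kcal/mol to its electronic reaction energy; margin 1.8 kcal/mol. A step run backwards has the opposite correction, though, so that estimate holds only for steps like those counted. The 42 steps counted for this class have their median correction at +1.2 kcal/mol, and four in five of the corrections lie between +0.2 kcal/mol and +1.7 kcal/mol; the step told here stands at the upper end of that range. With the class known, add 1.2 kcal/mol to a further step's electronic reaction energy to get the one in free energy, with a margin of 1.0 kcal/mol (how far that range reaches from its median); both margins are on the correction between the two kinds of energy, neither on the level's own error. On this step the coarser rule gives -37.3 kcal/mol against -37.5 kcal/mol computed: 0.2 kcal/mol apart, inside the coarser rule's margin of 1.8 kcal/mol. The class's rule, worked likewise: -39.2 kcal/mol plus 1.2 kcal/mol gives -38.0 kcal/mol, 0.5 kcal/mol from the computed -37.5 kcal/mol, inside the class's margin of 1.0 kcal/mol; here the coarser rule comes nearer.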